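`N[NH:4][C:5](=[CH2:1])[CH2:9]O`

Four atoms make up the ring in which the bonds change at the saddle point: N4, C5, C9 and the hydrogen H9 that travels between the two ends. In `N[NH:4][C:5](=[CH2:1])[CH2:9]O` H9 sits on C9, the carbon that also carries the hydroxyl group. C9 is joined to C5, and C5 holds both the methylene end C1 and the nitrogen N4.

What has to happen? C9-H9 breaks and N4-H9 forms. The hydrogen thereby passes across C5 from carbon to nitrogen, and the drawn product `N[NH2+:4][C:5](=[CH2:1])[CH-:9]O` carries a positive formal charge on N4 and a negative one on C9.

The whole step reads `N[NH:4][C:5](=[CH2:1])[CH2:9]O>>N[NH2+:4][C:5](=[CH2:1])[CH-:9]O`.

Where do the geometries come from, and how are the energies counted? The saddle point and the minima on both sides were each optimised once, and for what comes next the level is B3LYP-D3(BJ)/def2-SVP in the gas phase and the energies are given in electronic energy, unless something else is named; a barrier is counted from the minimum at the reactant end of the path.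

How high is the climb at the geometry's own level? The calculation gives a barrier of 71.1 kcal/mol in electronic energy above the minimum at the reactant end of the path at B3LYP-D3(BJ)/def2-SVP in the gas phase.

What does the same functional give when its dispersion term is left off? The single points lead to a barrier of 71.6 kcal/mol in electronic energy above the minimum at the reactant end of the path at B3LYP/def2-SVP//B3LYP-D3(BJ)/def2-SVP in the gas phase.

What comes of a change of both functional and basis set? The next single points yield a barrier of 72.2 kcal/mol in electronic energy above the minimum at the reactant end of the path at M06-2X/def2-TZVP//B3LYP-D3(BJ)/def2-SVP in the gas phase.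

And the remaining functional? Here the calculation arrives at a barrier of 71.7 kcal/mol in electronic energy above the minimum at the reactant end of the path at ωB97M-V/def2-TZVP//B3LYP-D3(BJ)/def2-SVP in the gas phase.

How does the product end stand against the reactant end? At the geometry's own level the calculation gives a reaction energy of 60.8 kcal/mol in electronic energy between the minima at the two ends of the path at B3LYP-D3(BJ)/def2-SVP in the gas phase. The next level in the same order gives a reaction energy of 61.3 kcal/mol in electronic energy between the minima at the two ends of the path at B3LYP/def2-SVP//B3LYP-D3(BJ)/def2-SVP in the gas phase. Then comes a reaction energy of 59.8 kcal/mol in electronic energy between the minima at the two ends of the path at M06-2X/def2-TZVP//B3LYP-D3(BJ)/def2-SVP in the gas phase, and then a reaction energy of 60.2 kcal/mol in electronic energy between the minima at the two ends of the path at ωB97M-V/def2-TZVP//B3LYP-D3(BJ)/def2-SVP in the gas phase.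

How much does the barrier move against the geometry's own level? According to the calculation, going from B3LYP-D3(BJ)/def2-SVP to B3LYP/def2-SVP//B3LYP-D3(BJ)/def2-SVP, in electronic energy in the gas phase, moves the barrier, counted from the minimum at the reactant end of the path, by 0.5 kcal/mol, which counts as about the same.

And for the other level that has such a comparison? According to the calculation, going from B3LYP-D3(BJ)/def2-SVP to ωB97M-V/def2-TZVP//B3LYP-D3(BJ)/def2-SVP, in electronic energy in the gas phase, moves the barrier, counted from the minimum at the reactant end of the path, by 0.6 kcal/mol, which counts as about the same.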